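`C#[C:7][C@@H:9](O)[CH2:5][C:1](C)=O`

Let us draw the ring of four atoms in which everything happens: C1, C5, C9 and C7. Three of its sides are there in the reactant as a chain, with C7 joined to C9, C9 joined to C5 and C5 joined to C1. The fourth side, C1-C7, is the new bond that closes the ring. The whole change, as drawn, is `C#[C:7][C@@H:9](O)[CH2:5][C:1](C)=O>>O[CH:9]=[CH2:5].C#[C:7][C:1](C)=O`.

Reading the left side, C1 is the carbonyl carbon, bearing its oxygen and a methyl group. C5 is a methylene group. C9 carries the hydroxyl group and one hydrogen, and C7 is the inner carbon of the terminal alkyne. On the right we have two molecules. In one, C9 and C5 stand alone, with the hydroxyl group still on C9. In the other, the alkyne sits directly on the carbonyl carbon.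

So the ledger for the ring is short: C1-C7 forms, C9-C7 breaks, C5-C1 breaks, and C9-C5 rises to a double bond. The two bonds that break are opposite sides of the ring, and the other two sides are the pair that gain bonding. C1 trades C5 for C7, and C9 keeps C5 and gives up C7. No bond to hydrogen stands among the changes, and one molecule becomes two.

Three things are open on this board. How high is the climb? Where along the path does the transition state lie? And do these bonds change together or one after the other?

We need two conventions for what comes. The level is B3LYP-D3(BJ)/def2-SVP in the gas phase and the energies are given in electronic energy, unless something else is named; a barrier is counted from the minimum at the reactant end of the path. Also, by bond order is meant the Wiberg bond order in the IAO basis.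

Our eyes go to the three ring bonds whose connections change, C1-C7, C9-C7 and C5-C1, and to the energy beside them. In the ring, at 2% of the stretch of the path in which the bonds change the electronic energy at B3LYP-D3(BJ)/def2-SVP in the gas phase is 23.7 kcal/mol above the minimum at the reactant end of the path, with C1-C7 at 2.23 Å (bond order 0.08), C9-C7 at 1.58 Å (0.95), C5-C1 at 1.53 Å (0.94).

Now we move on to the summit of the path and look at the same three bonds. There, at 50% of that stretch the energy is 75.0 kcal/mol, with C1-C7 at 1.70 Å (bond order 0.69), C9-C7 at 2.13 Å (0.27), C5-C1 at 1.67 Å (0.74).

At 50% of that stretch the path is not yet at its end: the energy there lies 56.2 kcal/mol above the minimum at the product end of the path. Next comes a reaction energy in electronic energy between the minima at the two ends of the path at B3LYP-D3(BJ)/def2-SVP in the gas phase that comes to 18.8 kcal/mol.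

How high, then, is the climb to the summit? The climb comes out as a barrier in electronic energy above the minimum at the reactant end of the path at B3LYP-D3(BJ)/def2-SVP in the gas phase that comes to 75.0 kcal/mol. Beside it we set a barrier in electronic energy above the minimum at the reactant end of the path at ωB97M-V/def2-TZVP//B3LYP-D3(BJ)/def2-SVP in the gas phase that comes to 78.9 kcal/mol.

Where along the path does the summit stand? On its place, the transition state comes at 50% of the stretch of the path in which the bonds change, and judged by how far the bond changes have come, the transition state is central.

And do the bonds change together or one after the other? We take the three bonds one at a time, each with its own midpoint. C1-C7 is half changed at 40% of the stretch of the path in which the bonds change, C9-C7 is half changed at 37% of that stretch, and C5-C1 is half changed at 67% of that stretch. Setting each of the two bonds at C7 beside C5-C1, the calculation has this: along the path C5-C1 lags behind C1-C7, and along the path C5-C1 lags behind C9-C7. As for the profile as a whole, the path runs in one stage.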